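Question: from the drawn structures alone, how high is the barrier for the shift of the tert-butyl group between the two nitrogen atoms of `[H]/N=C(\O)N(C)C(C)(C)C`, how long are the two changing bonds at the saddle point, and where does the transition state lie between the two sides?

The forecaster could see the reactant `[H]/[N:8]=[C:7](\O)[N:2](C)[C:3](C)(C)C`, the product `C/[N:2]=[C:7](\O)[NH:8][C:3](C)(C)C`, the list of bonds that change and the level and medium of the calculation. It could see no number of the calculation: no energy, no length, no bond order.

What the drawings show is this. In the reactant, C3 is the central carbon of the tert-butyl group and is bonded to N2, which also bears a methyl group. C7 bears the hydroxyl group, is singly bonded to N2 and doubly bonded to N8, and N8 carries one hydrogen. In the product, C3 is bonded to N8. So C3-N2 breaks and C3-N8 forms. N2-C7 rises to a double bond, and C7-N8 drops to a single bond. The reacting atoms C3, N2, C7 and N8 form a ring of four atoms at the transition state.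

The forecaster reasoned that a saturated carbon bridging both nitrogens in a four-membered ring should be costly. It thought that the three methyl groups on C3 would stabilise positive charge there, so that the transition state could take on the character of an ion pair. The forecaster concluded that the barrier should be eased by this. It also expected that the two partial bonds to C3 would be long and close to equal in length. The forecaster judged the two sides to be alike in type, and it expected the product to lie only slightly below the reactant. The forecaster inferred that the transition state should be central.

Now the calculation, geometry before energy. The saddle point shows 2.48 Å for C3-N8 and 2.45 Å for C3-N2 at the transition state. For what follows, the bond orders are of Wiberg's kind, in the IAO basis and the charges are IAO charges, at B3LYP-D3(BJ)/def2-SVP on the data set's geometries. The two bonds to the migrating carbon come out with a bond order of 0.25 for C3-N8 at the transition state and a bond order of 0.27 for C3-N2. The two bonds within the nitrogen-carbon-nitrogen unit show a bond order of 1.46 for N2-C7 and a bond order of 1.44 for C7-N8. On how far each bond to C3 has changed: C3-N8 has made 26% of its change in bond order, and C3-N2 has made 72% of its change in bond order. On their mean: the two forming and breaking bonds have made 49% of their change in bond order on average. The charges give C3 with a charge of 0.29 e, beside N2 with a charge of -0.41 e and N8 with a charge of -0.62 e.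

For the energies, barriers are counted from the reactant as the data set optimised it on its own; unless something else is named they are given in electronic energy, in the gas phase, at B3LYP-D3/TZVP. Bond orders and charges are ours, at B3LYP-D3(BJ)/def2-SVP on the geometries of the RGD1 data set; the energies are that set's own, at B3LYP-D3/TZVP; the set assigned the saddle point to this reaction with a trained classifier, and it reports no path followed from it at a DFT level. The calculation gives a barrier of 66.2 kcal/mol in electronic energy at B3LYP-D3/TZVP in the gas phase (above the reactant as the data set optimised it on its own). Between the two sides it gives a -2.1 kcal/mol reaction energy in electronic energy at B3LYP-D3/TZVP in the gas phase (between the molecules of the two sides, each as the data set optimised it on its own). For the back reaction it gives a 68.3 kcal/mol reverse barrier in electronic energy at B3LYP-D3/TZVP in the gas phase (above the product as the data set optimised it on its own).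

The verdicts, item by item. On the position of the transition state: the blind forecast that the transition state would be central holds: this is a central transition state. On the forming bond: the blind forecast of 2.32 Å for C3-N8 at the transition state came out 0.16 Å too short. On the breaking bond: the forecast of 2.25 Å for C3-N2 came out 0.20 Å too short. On the barrier: the blind forecast of 39.0 kcal/mol for the barrier in electronic energy at B3LYP-D3/TZVP in the gas phase (above the reactant as the data set optimised it on its own) came out 27.2 kcal/mol too low.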